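`COC(=O)O[CH:4]=[CH2:6].Clc1ccc([C:5](=[O:9])[O:10][OH:7])cc1`

Three bonds have to be made here, C6-O7, C4-O7 and H7-O9, and two have to be broken, O7-H7 and O7-O10. The step as drawn is `COC(=O)O[CH:4]=[CH2:6].Clc1ccc([C:5](=[O:9])[O:10][OH:7])cc1>>COC(=O)O[C@H:4]1[CH2:6][O:7]1.Clc1ccc([C:5]([OH:9])=[O:10])cc1`. The step drawn here, read from left to right, is an epoxidation of an alkene by a peracid (the Prilezhaev reaction).

Read from the structures, O7 is the outer oxygen of the peroxide unit in `[O:9]=[C:5]([O:10][OH:7])c1ccc(Cl)cc1` and carries H7; O10 links it to C5, and O9 is the carbonyl oxygen on C5. In `[CH2:6]=[CH:4]OC(=O)OC`, C4 bears the oxygen of the methyl carbonate group and C6 is the methylene end of the double bond. So O7 passes from the acid onto both alkene carbons, and H7 passes from O7 to O9 within the same acid. The chlorinated ring on C5 and the methyl carbonate group on C4 are carried through as drawn. One product, `COC(=O)O[C@H]1CO1`, holds a three-membered ring; the other, `O=C(O)c1ccc(Cl)cc1`, is the carboxylic acid.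

For what comes, unless the sentence names something else, read every energy as electronic energy at B3LYP-D3(BJ)/def2-SVP in the gas phase and every barrier as measured from the complex of the two partners. Throughout, bond orders are Wiberg bond orders in the IAO basis. The atoms to watch are O7, which must reach both C4 and C6, and H7, which must reach O9; O10 must part from O7. 2% into the stretch of the path in which the bonds change, the electronic energy at B3LYP-D3(BJ)/def2-SVP in the gas phase stands at 11.6 kcal/mol above the complex of the two partners; C6-O7 is 2.38 Å long (bond order 0.06), C4-O7 is 2.51 Å long (0.04), H7-O9 is 1.71 Å long (0.11), O7-H7 is 0.99 Å long (0.74), O7-O10 is 1.49 Å long (0.91).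

Where does the transition state lie? The transition state comes at 38% of the stretch of the path in which the bonds change. The saddle point carries a 21.6 kcal/mol barrier above the complex of the two partners, in electronic energy at B3LYP-D3(BJ)/def2-SVP in the gas phase. Beside it stands a 29.6 kcal/mol barrier above the complex of the two partners, in electronic energy at ωB97M-V/def2-TZVP//B3LYP-D3(BJ)/def2-SVP in the gas phase. The bonds at O7 are again the ones to read. 38% into the stretch of the path in which the bonds change, the electronic energy at B3LYP-D3(BJ)/def2-SVP in the gas phase stands at 21.6 kcal/mol above the complex of the two partners; C6-O7 is 1.98 Å long (bond order 0.37), C4-O7 is 2.18 Å long (0.23), H7-O9 is 1.61 Å long (0.16), O7-H7 is 1.01 Å long (0.70), O7-O10 is 1.84 Å long (0.50). The path goes on beyond the point at 38% of that stretch: the energy there is still 80.3 kcal/mol above the minimum at the product end of the path. The calculation gives a reaction energy that comes to -58.7 kcal/mol between the minima at the two ends of the path, in electronic energy at B3LYP-D3(BJ)/def2-SVP in the gas phase.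

In what order do the bonds at O7 change? Along the path O7-O10 changes before C4-O7, and along the path C4-O7 lags behind C6-O7. What of O7-H7? Along the path O7-H7 lags behind O7-O10, and along the path C6-O7 changes before O7-H7. And how do the two bonds at H7 stand to each other? Along the path H7-O9 and O7-H7 change together. Where does each bond reach the middle of its change? O7-O10 reaches half of its change at 39% of the stretch of the path in which the bonds change, C6-O7 reaches half of its change at 44% of that stretch, and C4-O7 reaches half of its change at 67% of that stretch. H7-O9 reaches half of its change at 79% of that stretch, and O7-H7 reaches half of its change at 80% of that stretch. Along the path the bonds change in one stage.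

At the transition state itself, how do the bonds at O7 compare? O7-O10 is further along than C4-O7 at the transition state, and O7-O10 is further along than O7-H7 at the transition state. How far have the forming and breaking bonds come at that point? The several forming and breaking bonds have made 28% of their change in bond order at the transition state, on average: by that measure (under 40% early, over 60% late) it is early; where it lies on the way, in per cent of the stretch, is another measure.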